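`COC(=O)[c:1]1[cH:4][cH:7]o[cH:3]1.c1coc([CH:5]=[O:6])n1`

Six atoms make up the ring in which the bonds change at the exo transition state: C3, C1, C4 and C7 of one partner, then O6 and C5 of the other. The reaction as drawn is `COC(=O)[c:1]1[cH:4][cH:7]o[cH:3]1.c1coc([CH:5]=[O:6])n1>>COC(=O)[C:1]1=[CH:4][C@@H:7]2O[C@H:3]1[C@@H:5](c1ncco1)[O:6]2`. As drawn, from left to right, this step is a hetero-Diels-Alder reaction of a diene with a heterodienophile. In `COC(=O)[c:1]1[cH:4][cH:7]o[cH:3]1` the ester group stands on C1, and C3 and C7 are the two ring carbons bonded to the ring oxygen. In `[O:6]=[CH:5]c1ncco1` C5 carries the oxazole ring and a double bond to O6. C3-C5 and C7-O6 are the new bonds. C5-O6 drops to a single bond, C3-C1 and C4-C7 each drop to a single bond, and C1-C4 rises to a double bond.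

How high is the saddle point of this step? One saddle point can be quoted as several numbers, all correct. Which number belongs to which kind of energy, and from which starting point is it counted?

The count needs a convention: what follows is electronic energy at ωB97M-V/def2-TZVP on geometries from B3LYP-D3(BJ)/def2-SVP in the gas phase, with each barrier counted from the separated molecules, wherever nothing else is named. The step then has a 23.7 kcal/mol barrier above the separated molecules, in electronic energy at ωB97M-V/def2-TZVP//B3LYP-D3(BJ)/def2-SVP in the gas phase. Zero-point energy comes next, and with it the step shows a 25.0 kcal/mol barrier above the separated molecules, in electronic energy with zero-point energy at ωB97M-V/def2-TZVP//B3LYP-D3(BJ)/def2-SVP in the gas phase. Enthalpy is the next kind of energy, with a 24.4 kcal/mol barrier above the separated molecules, in enthalpy at ωB97M-V/def2-TZVP//B3LYP-D3(BJ)/def2-SVP in the gas phase. Free energy comes after that, and the calculation places the step at a 38.0 kcal/mol barrier above the separated molecules, in free energy (harmonic, 1 atm) at ωB97M-V/def2-TZVP//B3LYP-D3(BJ)/def2-SVP in the gas phase. For the treatment of low modes, the figure is a 39.2 kcal/mol barrier above the separated molecules, in free energy (low modes after Grimme, 1 atm) at ωB97M-V/def2-TZVP//B3LYP-D3(BJ)/def2-SVP in the gas phase. The standard state of a free energy for dissolved species is a fixed reference concentration of each species, in place of the fixed reference pressure of a gas. At the molar standard state the harmonic treatment gives a 36.1 kcal/mol barrier above the separated molecules, in free energy (harmonic, 1 M) at ωB97M-V/def2-TZVP//B3LYP-D3(BJ)/def2-SVP in the gas phase. The same standard state with the low-mode treatment carries a 37.3 kcal/mol barrier above the separated molecules, in free energy (low modes after Grimme, 1 M) at ωB97M-V/def2-TZVP//B3LYP-D3(BJ)/def2-SVP in the gas phase.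

The starting point of the count is the remaining question. The two partners also form a complex, the minimum at the reactant end of the path, and from that minimum the step has a 31.0 kcal/mol barrier above the complex of the two partners, in electronic energy at ωB97M-V/def2-TZVP//B3LYP-D3(BJ)/def2-SVP in the gas phase. Free energy from the same minimum comes to a 33.3 kcal/mol barrier above the complex of the two partners, in free energy (low modes after Grimme, 1 M) at ωB97M-V/def2-TZVP//B3LYP-D3(BJ)/def2-SVP in the gas phase. How far apart do the two zeros lie? Counted from the complex of the two partners the barrier in electronic energy at B3LYP-D3(BJ)/def2-SVP in the gas phase is 9.9 kcal/mol higher than counted from the separated molecules. Keep basis-set superposition in mind: with a double-zeta basis, partners that sit close use each other's basis functions, so the complex and the saddle point both come out a few kcal/mol too low relative to the separated molecules.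

Where does the step lead? It ends at `COC(=O)C1=C[C@@H]2O[C@H]1[C@@H](c1ncco1)O2`. The step has a reaction energy of 17.5 kcal/mol between the minima at the two ends of the path, in electronic energy at B3LYP-D3(BJ)/def2-SVP in the gas phase. The step has a reaction energy of 9.3 kcal/mol between the minima at the two ends of the path, in electronic energy at ωB97M-V/def2-TZVP//B3LYP-D3(BJ)/def2-SVP in the gas phase.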